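`CC/[N:7]=[N+:1](\C)[N-:2]C(C)=O.C[CH:4]=[CH2:5]`

Student: What happens to the bonds, one by one, when this azimine meets this alkene?

Tutor: Let us begin with the ring of five atoms in which the bonds change: N7, N1 and N2 come from one partner, C4 and C5 from the other. Here is the reaction as drawn: `CC/[N:7]=[N+:1](\C)[N-:2]C(C)=O.C[CH:4]=[CH2:5]>>CC[N:7]1[N:1](C)[N:2](C(C)=O)[CH2:5][C@H:4]1C`. As drawn, from left to right, this step is a 1,3-dipolar cycloaddition of an azimine to an alkene.

Read the two partners slowly. In `CC/[N:7]=[N+:1](\C)[N-:2]C(C)=O` the chain of three nitrogens runs N7, N1, N2. N7 bears an ethyl group and is double-bonded to N1. N1 bears a methyl group and the formal positive charge. N2 bears an acetyl group and the formal negative charge. In `[CH2:5]=[CH:4]C`, C4 bears a methyl group and C5 is the methylene end, with a double bond between them. Now look at the right-hand side, `CC[N:7]1[C@H:4](C)[CH2:5][N:2](C(C)=O)[N:1]1C`. N7 is joined to C4 and N2 to C5, so a five-membered ring closes and the formal charges are gone. Two bonds form: N7-C4 closes one side of the ring and N2-C5 closes the other. C4-C5 drops to a single bond. N7-N1 drops to a single bond. The transition state on this path has the exo shape, with the methyl group on the alkene as its reference group.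

Two conventions come in here. For the energies, barriers are counted from the complex of the two partners; unless something else is named they are given in electronic energy, in the gas phase, at B3LYP-D3(BJ)/def2-SVP. For the bonds, by bond order is meant the Wiberg bond order in the IAO basis, by charge the IAO charge.

With those in hand, go to the pairs N7 with C4 and N2 with C5 and read off the distances between them. At 25% of the stretch of the path in which the bonds change the electronic energy at B3LYP-D3(BJ)/def2-SVP in the gas phase is 7.5 kcal/mol above the complex of the two partners, with N7-C4 at 2.41 Å (bond order 0.14), N2-C5 at 2.43 Å (0.14).

Where does the transition state lie? The transition state comes at 45% of the stretch of the path in which the bonds change. The climb to that point comes out as a 10.1 kcal/mol barrier in electronic energy above the complex of the two partners at B3LYP-D3(BJ)/def2-SVP in the gas phase. Next to it stands a 14.0 kcal/mol barrier in electronic energy above the complex of the two partners at ωB97M-V/def2-TZVP//B3LYP-D3(BJ)/def2-SVP in the gas phase.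

How much of the change in bond order has been made at the transition state? The two forming bonds have made 33% of their change in bond order at the transition state, on average: by that measure (under 40% early, over 60% late) it is early; where it lies on the way, in per cent of the stretch, is another measure. Which of the two new bonds has come further there? N7-C4 and N2-C5 are about equally far along at the transition state. Do N7-C4 and N2-C5 change together or one after the other? Along the path N7-C4 and N2-C5 change together. At what point of the stretch does each of them reach the middle of its change? N7-C4 reaches half of its change at 57% of the stretch of the path in which the bonds change, and N2-C5 reaches half of its change at 58% of that stretch. The path has a single stage.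

Now read the distances at N7-C4 and N2-C5 once more. At 99% of the stretch of the path in which the bonds change the electronic energy at B3LYP-D3(BJ)/def2-SVP in the gas phase is 27.1 kcal/mol below the complex of the two partners, with N7-C4 at 1.60 Å (bond order 0.91), N2-C5 at 1.54 Å (0.93). The point at 99% of that stretch is not the path's end: its energy stands 11.4 kcal/mol above the minimum at the product end of the path. For the whole step the calculation gives a reaction energy in electronic energy between the minima at the two ends of the path at B3LYP-D3(BJ)/def2-SVP in the gas phase that comes to -38.5 kcal/mol.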